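In `FC(F)(F)[C:5]([CH:4]=[CH2:6])=[O:1].C1CO[CH:3]=[CH:7]C1>>FC(F)(F)[C:5]1=[CH:4][CH2:6][C@H:7]2CCCO[C@H:3]2[O:1]1`, a trifluoromethyl group sits directly on the ketone carbon C5, and a ring oxygen sits directly on the alkene carbon C3. As drawn, from left to right, this step is a hetero-Diels-Alder reaction of a heterodiene with an alkene. One molecule, `[CH2:6]=[CH:4][C:5](=[O:1])C(F)(F)F`, is a small vinyl ketone: C5 carries the trifluoromethyl group, the double bond to O1 and the single bond to C4, and C4 is double-bonded to C6, an unsubstituted methylene end. The heterodiene is the four-atom chain O1, C5, C4, C6. The other molecule, `[CH:7]1=[CH:3]OCCC1`, is a six-membered ring holding one oxygen and one double bond, between C3 and C7. C3 is bonded to the ring oxygen and one hydrogen, and C7 carries one hydrogen and a ring methylene. That double bond is the alkene of the step, and three methylene groups complete the ring. Two bonds form: C6-C7, which joins the methylene end of the heterodiene to the alkene carbon bearing the ring methylene, and O1-C3, which joins the ketone oxygen to the alkene carbon bearing the ring oxygen. Nothing breaks outright. C6-C4, C5-O1 and C7-C3 each drop to a single bond, and C4-C5 rises to a double bond. The product, `FC(F)(F)[C:5]1=[CH:4][CH2:6][C@H:7]2CCCO[C@H:3]2[O:1]1`, has a new six-membered ring that holds O1 and shares C3-C7 with the old ring. C3 now bears two oxygens, C7 bears C6, and the trifluoromethyl group stands on the new double bond at C5. C3 and C7 are stereocentres in the drawn product. Electronic energies in the gas phase, barriers from the separated molecules; both levels on geometries from B3LYP-D3(BJ)/def2-SVP. 9.6 kcal/mol at B3LYP-D3(BJ)/def2-SVP, 17.1 kcal/mol at ωB97M-V/def2-TZVP: this step's barrier moves by +7.5 kcal/mol between the two. The 153 steps of its class computed alike show +7.1 kcal/mol in the median for that change, eight of ten between +6.2 kcal/mol and +8.0 kcal/mol: this step lies inside that span. A next step of this class computed alike: its barrier at B3LYP-D3(BJ)/def2-SVP plus the class's median, give or take 0.9 kcal/mol, is what to expect at ωB97M-V/def2-TZVP: it held in eight of ten or more of these steps. Tried on this step: 16.7 kcal/mol expected, 17.1 kcal/mol found at ωB97M-V/def2-TZVP: off by 0.4 kcal/mol, inside the allowance.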